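Which bonds change in the step `CC(=O)[CH:1]=[N+:2]=[N-:4].C[CH:8]=[S:5]>>CC(=O)[C@H:1]1[N:2]=[N:4][C@@H:8](C)[S:5]1`, and what barrier does the calculation give for it? An acetyl group and one hydrogen sit on C1 of `CC(=O)[CH:1]=[N+:2]=[N-:4]`, and C1 is double bonded to N2, which bears the positive formal charge and is double bonded to the end atom N4, which bears the negative one. A methyl group and one hydrogen sit on C8 of `C[CH:8]=[S:5]`, and C8 is double bonded to S5. The step drawn here, read from left to right, is a 1,3-dipolar cycloaddition of a diazo compound to a thiocarbonyl group. The two ends of the diazo unit, C1 and N4, join the two ends of the thiocarbonyl group: two bonds form, C1-S5 and N4-C8. C1-N2 drops to a single bond, and S5-C8 drops to a single bond. The new ring in `CC(=O)[C@H:1]1[N:2]=[N:4][C@@H:8](C)[S:5]1` holds C1, N2, N4, C8 and S5, five atoms with no formal charge; C1 now bears S5 and N2 as well as the acetyl group and its hydrogen, and C8 bears S5 and N4 as well as the methyl group and its hydrogen. Measured from the separated molecules, the two barriers share one level, B3LYP-D3(BJ)/def2-SVP, which also gave geometries and harmonic frequencies; each gas counts as ideal, 1 atm, 298.15 K; in this class two molecules meet at the saddle point. Zero-point energy, thermal enthalpy and entropy all change on the way up; the first two changes, and minus the temperature times the third, make the electronic barrier a free energy of activation. This step's barrier goes from 3.9 kcal/mol in electronic energy to 18.3 kcal/mol in free energy: by +14.4 kcal/mol. +13.5 kcal/mol is the entropy term by itself: where two molecules moved and turned freely, one unit does so at the saddle point, and the rest has become vibration. In the 44 steps counted for this class the median correction is +14.4 kcal/mol, four in five from +13.7 kcal/mol to +14.9 kcal/mol; this step's correction lies inside that range. Adding 14.4 kcal/mol to the electronic barrier of each of these steps gave the one in free energy to within 0.7 kcal/mol in at least four cases in five: the margin to keep. Applied here the rule yields 18.3 kcal/mol, the calculation 18.3 kcal/mol; that leaves 0.0 kcal/mol, which is inside the margin.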